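Let us begin with what the forecaster had in front of it: the structures, the bonds that change, the level, the medium and the question. It had none of the calculation's numbers. We put the same drawing on the board: `[N-:1]=[N+:9]=[O:6].CC(=O)c1ccc([C:4]#[CH:7])cc1>>CC(=O)c1ccc(-[c:4]2[o:6][n:9][n:1][cH:7]2)cc1`. The step drawn here, read from left to right, is a 1,3-dipolar cycloaddition of nitrous oxide to an alkyne. Partner A is `[N-:1]=[N+:9]=[O:6]`, which bears N1, O6 and N9, and partner B is `[CH:7]#[C:4]c1ccc(C(C)=O)cc1`, which bears C4 and C7.

Let us read the drawing slowly. On the left, partner A is a chain of three atoms with N9 in the middle, N1 at one end and O6 at the other. Partner B has a carbon-carbon triple bond between C4 and C7. C4 carries the aryl ring with its para acetyl group, and C7 carries a hydrogen. On the right, O6 is bonded to C4 and N1 is bonded to C7, so a ring of five atoms has closed: C4, O6, N9, N1 and C7. Two bonds form, O6-C4 and N1-C7.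

Now we follow the forecaster's reasoning, from the barrier onward. The forecaster reasoned that nitrous oxide should be a poor dipole. It thought that strong bonding within the linear unit should make bending it into the needed geometry costly. The forecaster judged the acetyl group too remote to help the triple bond much. The forecaster concluded that the barrier should carry that bending cost.

For the forming bonds, the forecaster expected unequal lengths at the transition state. It reasoned that N1 should be the more nucleophilic end of the dipole (probably a mistake, since in nitrous oxide that is usually the oxygen) and that C7 should be the site where the empty orbital of the alkyne is largest. The forecaster expected N1-C7 to be the shorter contact. It thought that O6-C4 should trail, with the oxygen end, which on that reasoning it took to be less reactive, meeting the substituted carbon. The forecaster pictured bond distances that should be neither very long nor nearly formed. The forecaster concluded that the transition state should stand in the middle of the path.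

Now we turn to the calculation and take the climb. The setting, unless another is named: electronic energy, ωB97M-V/def2-TZVP//B3LYP-D3(BJ)/def2-SVP, the gas phase, with a barrier measured from the complex of the two partners. Our board takes in a barrier of 23.3 kcal/mol at B3LYP-D3(BJ)/def2-SVP in the gas phase, in electronic energy, above the separated molecules. For the climb from the complex, the calculation gives a barrier of 31.5 kcal/mol at ωB97M-V/def2-TZVP//B3LYP-D3(BJ)/def2-SVP in the gas phase, in electronic energy, above the complex of the two partners. The blind forecast of 28.0 kcal/mol for the barrier in electronic energy above the complex of the two partners at ωB97M-V/def2-TZVP//B3LYP-D3(BJ)/def2-SVP in the gas phase proved 3.5 kcal/mol too low. The step as a whole comes with a -43.5 kcal/mol reaction energy at ωB97M-V/def2-TZVP//B3LYP-D3(BJ)/def2-SVP in the gas phase, in electronic energy, between the minima at the two ends of the path.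

Where does the energy go at the saddle point? We split that structure into its two distorted partners. The electronic distortion energy of partner B at B3LYP-D3(BJ)/def2-SVP in the gas phase, 9.5 kcal/mol, is smaller than that of partner A, 29.3 kcal/mol. Against these stands an electronic interaction energy of -15.4 kcal/mol between the two distorted partners at the transition state at B3LYP-D3(BJ)/def2-SVP in the gas phase. For the frontier orbitals, we compare the two possible pairings. The gap from the HOMO of partner B to the LUMO of partner A at B3LYP-D3(BJ)/def2-SVP, 6.3 eV, is smaller than the gap from the HOMO of partner A to the LUMO of partner B at B3LYP-D3(BJ)/def2-SVP, 7.3 eV.

Next we go to the two contacts themselves. The optimised structure has N1-C7 at 1.99 Å at the transition state. The forecast of 2.05 Å for N1-C7 proved 0.06 Å too long, which counts as a hit. The contact at the oxygen end comes out as O6-C4 at 2.22 Å. The forecast of 2.35 Å for O6-C4 proved 0.13 Å too long, which counts as a hit. For scale, the finished ring has N1-C7 at 1.37 Å at the product end of the path and O6-C4 at 1.34 Å.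

Lengths are one ruler, and we want a second one. Charges are IAO charges and bond orders are Wiberg bond orders in the IAO basis, at B3LYP-D3(BJ)/def2-SVP. We look at the two alkyne carbons. C4 runs from C4 with a charge of -0.03 e at the reactant end of the path to C4 with a charge of 0.02 e at the transition state. C7 runs from C7 with a charge of -0.22 e at the reactant end of the path to C7 with a charge of -0.19 e at the transition state. Among the bonds already present at the saddle point we read C4-C7 with a bond order of 2.42, O6-N9 with a bond order of 1.44 and N9-N1 with a bond order of 2.11. The forming bonds come next. The bond order of O6-C4 at the transition state, 0.25, is smaller than that of N1-C7, 0.40.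

That leaves the look of the transition state, and we take the course of the path. The path runs in one stage. Along the path O6-C4 lags behind N1-C7. N1-C7 stands at 32% of its change in bond order at the transition state, and O6-C4 stands at 21% of its change in bond order. On average the two forming bonds stand at 26% of their change in bond order. The blind forecast that the transition state would be central does not hold: this is an early transition state.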